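The forecaster's opening thought went to the boron atom of the structures. The step in question runs `C[B:9](C)[C@H:5]1[CH:1]=[CH:4][C:3](c2ccccc2Cl)=[CH:8]1>>C[B:9](C)[C@@H:1]1[CH:5]=[CH:8][C:3](c2ccccc2Cl)=[CH:4]1`. The step drawn here, read from left to right, is a [1,5]-sigmatropic shift of a boryl group around a cyclopentadiene ring. The two sides of this step are mirror images of one molecule, which a drawing without stereo marks does not show: the step is degenerate.

What can be read from the drawing alone? The ring has five carbons, and the dimethylboryl group sits on C5, its one saturated carbon. C5 is bonded to C1 and to C8. The ortho-chlorophenyl group sits on C3. B9-C5 breaks and B9-C1 forms in the same step. C1-C4 drops to a single bond, and C3-C8 drops to a single bond. C5-C8 rises to a double bond, and C4-C3 rises to a double bond. Three questions open up at this point: how the boron crosses from C5 to C1, how long its two bonds are on the way, and how high the crossing is.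

The forecaster thought that the empty orbital on the three-coordinate boron should make the shift easy. It reasoned that this orbital would overlap with C1 as B9-C5 lengthened. The forecaster pictured a transition state with the boron bridging C1 and C5. Both boron-carbon distances in that bridge were expected to stretch past an ordinary single bond. The forecaster argued that the two minima were equivalent. It concluded that the two distances should be equal and that the transition state should be central. The forecaster reasoned that the boron would keep its bonding to the ring throughout, so the climb should be easy. It judged the ortho-chlorophenyl group on C3 too remote to matter.

What does the calculation locate between the two ends? The saddle point has a single imaginary frequency of 275i cm-1. Which bonds carry that motion? Of the stretching of the two forming and breaking bonds in the imaginary mode, B9-C1 makes up 52%. Of the stretching of the two forming and breaking bonds in the imaginary mode, B9-C5 makes up 48%.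

Now the distances, taken one bond at a time. The path begins with B9-C5 at 1.62 Å at the reactant end of the path. The optimised saddle point has B9-C5 at 1.78 Å at the transition state. The forecast of 2.05 Å for B9-C5 came out 0.27 Å too long. The forming bond reaches B9-C1 at 1.61 Å at the product end of the path. Back at the saddle point, the structure has B9-C1 at 1.79 Å at the transition state. The forecast of 2.05 Å for B9-C1 came out 0.26 Å too long. Side by side, B9-C1 at the transition state, 1.79 Å, and B9-C5, 1.78 Å, are about the same.

How far has each bond travelled? The measure needs stating: charges are IAO charges and bond orders are Wiberg bond orders in the IAO basis, at B3LYP-D3(BJ)/def2-SVP. The two boron-carbon bonds show a bond order of 0.52 for B9-C1 at the transition state and a bond order of 0.53 for B9-C5. In the ring, the structure has a bond order of 1.29 for C5-C8 and a bond order of 1.30 for C1-C4. Beside them stand a bond order of 1.39 for C4-C3 and a bond order of 1.39 for C3-C8. B9-C1 has covered 53% of the way to its product bond order. B9-C5 has covered 45% of the way to its product bond order. On average the two forming and breaking bonds stand at 49% of their change in bond order. The same point has a synchronicity of 0.92 at the transition state. The blind forecast that the transition state would be central holds: the transition state is central.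

How high is the crossing? Every height needs its ground: unless something else is named, an energy here is a free energy (harmonic, 1 atm) at B3LYP-D3(BJ)/def2-TZVP on geometries from B3LYP-D3(BJ)/def2-SVP in the gas phase, and a barrier is counted from the minimum at the reactant end of the path. Does a surrounding continuum move that height? Going from the gas phase to the SMD (solvation model based on density) continuum model of acetonitrile at B3LYP-D3(BJ)/def2-SVP, in electronic energy, moves the barrier, counted from the reactant at its lowest located minimum, by 0.1 kcal/mol, which counts as about the same. Going from the gas phase to the SMD (solvation model based on density) continuum model of toluene at B3LYP-D3(BJ)/def2-SVP, in electronic energy, moves the barrier, counted from the reactant at its lowest located minimum, by 0.0 kcal/mol, which counts as about the same. And how much hangs on the method? In the calculation, the barrier in free energy (harmonic, 1 atm) above the minimum at the reactant end of the path in the gas phase, always with the saddle point and the minima on both sides as optimised at B3LYP-D3(BJ)/def2-SVP, comes to 4.7 kcal/mol at B3LYP-D3(BJ)/def2-SVP, 4.9 kcal/mol at B3LYP-D3(BJ)/6-31G(d), 3.4 kcal/mol at M06-2X/6-311+G(d,p), 4.2 kcal/mol at ωB97M-V/def2-TZVP and 5.8 kcal/mol at B3LYP-D3(BJ)/def2-TZVP. The blind forecast of 12.0 kcal/mol for the barrier in free energy (harmonic, 1 atm) above the minimum at the reactant end of the path at B3LYP-D3(BJ)/def2-TZVP//B3LYP-D3(BJ)/def2-SVP in the gas phase came out 6.2 kcal/mol too high.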